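The question is which number deserves the name barrier for the step below, and how that number moves with the kind of energy and with the starting point of the count.

In the reaction as drawn, `CC(C)/[CH:8]=[S+:6]/[O-:4].COC(=O)O[CH:1]=[CH2:5]>>COC(=O)O[C@@H:1]1[C@@H:8](C(C)C)[S:6][O:4][CH2:5]1`, C8 carries an isopropyl group and a hydrogen and is bonded to S6, which bears the formal positive charge and holds O4, the atom with the formal negative charge. On the alkene, C1 carries the methoxycarbonyloxy group through an oxygen, and C5 is a bare methylene end. C8-C1 and O4-C5 form, so C1, C8, S6, O4 and C5 close into a ring of five atoms. C8-S6 and C1-C5 each drop to a single bond. The step drawn here, read from left to right, is a 1,3-dipolar cycloaddition of a sulfine (a thiocarbonyl oxide) to an alkene. This sulfine has two forms, and this step starts from the one with the larger group on carbon across from the oxygen; its barrier and reaction energy count from that form alone.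

What height does the saddle point of this step have, and which of its numbers changes with which choice? Unless something else is named, barriers are counted from the separated molecules and given in electronic energy, in the gas phase, at ωB97M-V/def2-TZVP//B3LYP-D3(BJ)/def2-SVP. On that footing the step has a barrier of 22.9 kcal/mol at ωB97M-V/def2-TZVP//B3LYP-D3(BJ)/def2-SVP in the gas phase, in electronic energy, above the separated molecules.

Now the kinds of energy, in turn, starting from this bare electronic value. Zero-point energy is the first term to enter, with a barrier of 24.4 kcal/mol at ωB97M-V/def2-TZVP//B3LYP-D3(BJ)/def2-SVP in the gas phase, in electronic energy with zero-point energy, above the separated molecules. The enthalpy of activation is the difference in enthalpy between the transition state and the starting point of the count. For this saddle point the calculation has a barrier of 23.7 kcal/mol at ωB97M-V/def2-TZVP//B3LYP-D3(BJ)/def2-SVP in the gas phase, in enthalpy, above the separated molecules. Free energy comes next, at a barrier of 37.6 kcal/mol at ωB97M-V/def2-TZVP//B3LYP-D3(BJ)/def2-SVP in the gas phase, in free energy (harmonic, 1 atm), above the separated molecules. The treatment of the low modes is the next choice, and it gives a barrier of 38.6 kcal/mol at ωB97M-V/def2-TZVP//B3LYP-D3(BJ)/def2-SVP in the gas phase, in free energy (low modes after Grimme, 1 atm), above the separated molecules. The standard state is the last choice: the same treatment gives a barrier of 36.7 kcal/mol at ωB97M-V/def2-TZVP//B3LYP-D3(BJ)/def2-SVP in the gas phase, in free energy (low modes after Grimme, 1 M), above the separated molecules, and the harmonic treatment gives a barrier of 35.7 kcal/mol at ωB97M-V/def2-TZVP//B3LYP-D3(BJ)/def2-SVP in the gas phase, in free energy (harmonic, 1 M), above the separated molecules.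

From where is the barrier counted? The two partners also form a complex, the minimum at the reactant end of the path, and that zero has a count of its own. Here the step shows a barrier of 27.6 kcal/mol at ωB97M-V/def2-TZVP//B3LYP-D3(BJ)/def2-SVP in the gas phase, in electronic energy, above the complex of the two partners. Beside it stands a barrier of 29.7 kcal/mol at ωB97M-V/def2-TZVP//B3LYP-D3(BJ)/def2-SVP in the gas phase, in free energy (low modes after Grimme, 1 M), above the complex of the two partners. Counted from the complex of the two partners the barrier in electronic energy at B3LYP-D3(BJ)/def2-SVP in the gas phase is 8.1 kcal/mol higher than counted from the separated molecules. One caution: in a basis of this size each partner borrows the other's basis functions once the two are close, which lowers the complex and the transition state by a few kcal/mol against the separated molecules (basis-set superposition).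

Where does the step lead? The step has a -31.3 kcal/mol reaction energy at ωB97M-V/def2-TZVP//B3LYP-D3(BJ)/def2-SVP in the gas phase, in electronic energy, between the minima at the two ends of the path. The path has a -35.9 kcal/mol reaction energy at B3LYP-D3(BJ)/def2-SVP in the gas phase, in electronic energy, between the minima at the two ends of the path. The transition state computed for this step is the exo one.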